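What does this step cost, and how close do its two reacting carbons come at the top of the climb? I write the step down: `c1(Oc2c(C(C)C)[c:7]c(c(C)c2)N(C[CH:2]=[CH2:4])C(c2c3ccccn3nc2O)=O)ccccc1>>c12N(C(c3c4n(nc3O)cccc4)=O)C[C@@H:2]([CH2:4])[c:7]2c(C(C)C)c(cc1C)Oc1ccccc1`. The step is an attack of an aryl radical on an allyl group that makes a five-membered ring.

I read the left side now. C7 sits in a benzene ring and carries the open valence. One neighbour of C7 bears the isopropyl group. The other neighbour bears the nitrogen. That nitrogen holds two further groups: the allyl chain and a carbonyl group linked to a fused ring system with a hydroxyl group. The allyl chain runs from the nitrogen through a methylene carbon to C2, and C2 is double-bonded to C4.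

Now the right side. C2-C7 forms. I find no bond that breaks. C4-C2 drops to a single bond, and C4 becomes a methylene carbon with the open valence, outside the new ring. The new ring has five members and contains the nitrogen.

So I have two bonds to follow. How long is the forming one at the transition state? I read C2-C7 measuring 2.29 Å in the transition state. What about the double bond? The reactant has a C4-C2 separation of 1.32 Å in the path's first minimum, and the transition state has C4-C2 of length 1.35 Å in the transition structure. And the product? There I find C2-C7 of length 1.54 Å at the end of the path, beside C4-C2 at 1.49 Å in the path's last minimum.

The geometry is done, so I turn to energies: the measure is gas-phase free energy (298 K and 1 atm, low modes treated after Grimme), from the starting minimum. Both energies and geometries were obtained with OrbMol v2, a neural network potential.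

How high is the climb? This step has a barrier that comes to 6.0 kcal/mol. Where does it finish? The computation gives a reaction energy that comes to -26.9 kcal/mol between the minima at either end. The barrier comes from a single initial conformer. The potential aims to copy ωB97M-V in def2-TZVPD.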